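As drawn in `C/[N:6]=[N+:1](\C)[N-:2]c1c(F)c(F)c(F)c(F)c1F.Br[C:9]#[CH:7]>>C[N:6]1[N:1](C)[N:2](c2c(F)c(F)c(F)c(F)c2F)[C:9](Br)=[CH:7]1`, methyl groups sit on N6 and N1, a pentafluorophenyl group sits on N2, bromine sits on C9 and hydrogen sits on C7. The nitrogen-containing reactant is an open chain of three nitrogen atoms, with N1 in the middle, joined to N6 by a double bond and to N2 by a single bond. Formal charges mark the chain: positive on N1 and negative on N2. The pentafluorophenyl group is a benzene ring joined to N2 through one carbon, and each of its five remaining carbons bears fluorine. The other reactant, bromoethyne, consists of two carbons joined by a triple bond, with its two substituents. In the reaction, the two ends of the nitrogen chain add across this triple bond. Two bonds form: N6-C7 joins the methyl-bearing end of the chain to the hydrogen-bearing carbon, and N2-C9 joins the end bearing the pentafluorophenyl group to the bromine-bearing carbon. N6-N1 drops to a single bond, and C7-C9 drops to a double bond. The product contains a new five-membered ring of N6, N1, N2, C9 and C7, in which N6 and N2 each bear three single bonds and N1 and N2 carry no formal charge.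

The numbers of 47 reactions of our own computing, each, as drawn, a 1,3-dipolar cycloaddition of an azimine to an alkyne, stand together on a card (a summary in numbers, counted over reactions of one class) of this reaction's class; without exception they pair an azimine that bears methyl groups on its middle nitrogen and one end nitrogen and a group on the other, with a terminal alkyne; where a reaction has more than one path, the card counts the one that bonds the substituted carbon of the alkyne to the end nitrogen of the dipole that bears no methyl group; in all they have 15 to 19 non-hydrogen atoms. A barrier counts from the separated molecules; all energies are electronic, at ωB97M-V/def2-TZVP//B3LYP-D3(BJ)/def2-SVP in the gas phase. From 11.3 kcal/mol to 17.7 kcal/mol run the middle eight tenths of the card's barriers; the median of all is 15.1 kcal/mol. On its own members, one left out at a time, the card's estimate errs by 2.4 kcal/mol on the mean and stays within two kcal/mol for 51% of them. The other members' median gives this reaction 15.0 kcal/mol. Computed for this reaction itself, the barrier is 18.7 kcal/mol. The range of eight in ten of the card's barriers has this one over its upper end. The estimate stands 3.7 kcal/mol too low, which is larger than the 2.4 kcal/mol that the card errs by on the mean. At the saddle point, in eight of ten of the card's reactions N6-C7 measures between 1.96 Å and 2.06 Å; the card's estimate is 2.02 Å, the calculated length 1.98 Å; in eight of ten of the card's reactions N2-C9 measures between 2.24 Å and 2.46 Å; the card's estimate is 2.33 Å, the calculated length 2.50 Å. Which of the two forming bonds is the longer, the estimate has right: N2-C9.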